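How high is the barrier for `FC(F)(F)c1ccc([C:3]#[CH:9])cc1.C[S:1][OH:4]>>C[S@:1](/[CH:9]=[CH:3]/c1ccc(C(F)(F)F)cc1)=[O:4]`, and how far does that number differ from one level of theory to the next?

On the alkyne, C3 carries the aromatic ring, with the trifluoromethyl group at the ring position opposite, and C9 is the terminal carbon with its own hydrogen. In the sulfenic acid, S1 carries a methyl group and O4, and O4 carries H4. Comparing the two sides, C3-H4 and C9-S1 form, O4-H4 breaks, S1-O4 goes from single to double, and C3-C9 is drawn triple on the left and double on the right. H4 thus ends on the carbon that bears the ring, and S1 ends on the terminal carbon. The step drawn here, read from left to right, is a syn addition of a sulfenic acid to an alkyne over five centres, giving the vinyl sulfoxide.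

The saddle point and the minima on both sides were optimised at B3LYP-D3(BJ)/def2-SVP, and every other level here is a single point on those structures. Read every energy as electronic energy at B3LYP-D3(BJ)/def2-SVP in the gas phase unless the sentence names something else, and every barrier as measured from the separated molecules.

How high is the saddle point at the level of the optimised structures? The calculation finds a 9.1 kcal/mol barrier in electronic energy above the separated molecules at B3LYP-D3(BJ)/def2-SVP in the gas phase. For the step as a whole, it finds a -26.4 kcal/mol reaction energy in electronic energy between the separate, relaxed molecules of the two sides at B3LYP-D3(BJ)/def2-SVP in the gas phase.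

What part does the dispersion term play in that barrier? At B3LYP-D3(BJ)/def2-SVP, in electronic energy, the D3(BJ) dispersion term lowers the barrier, counted from the separated molecules, by 5.4 kcal/mol. The first single point brings a 14.5 kcal/mol barrier in electronic energy above the separated molecules at B3LYP/def2-SVP//B3LYP-D3(BJ)/def2-SVP in the gas phase. Its counterpart for the two sides of the step is a -20.7 kcal/mol reaction energy in electronic energy between the separate, relaxed molecules of the two sides at B3LYP/def2-SVP//B3LYP-D3(BJ)/def2-SVP in the gas phase.

What do the other levels give, and how far does each stand from the level of the geometry? A second functional enters with two basis sets, one after the other. The first of this pair yields a 14.4 kcal/mol barrier in electronic energy above the separated molecules at M06-2X/6-31G(d)//B3LYP-D3(BJ)/def2-SVP in the gas phase. For the two sides it yields a -26.1 kcal/mol reaction energy in electronic energy between the separate, relaxed molecules of the two sides at M06-2X/6-31G(d)//B3LYP-D3(BJ)/def2-SVP in the gas phase. As for the shift, with B3LYP-D3(BJ)/def2-SVP as the reference, M06-2X/6-31G(d)//B3LYP-D3(BJ)/def2-SVP gives a barrier, counted from the separated molecules, that is 5.3 kcal/mol higher, in electronic energy in the gas phase.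

The second of the pair yields a 17.2 kcal/mol barrier in electronic energy above the separated molecules at M06-2X/6-311+G(d,p)//B3LYP-D3(BJ)/def2-SVP in the gas phase. Its entry for the two sides is a -20.2 kcal/mol reaction energy in electronic energy between the separate, relaxed molecules of the two sides at M06-2X/6-311+G(d,p)//B3LYP-D3(BJ)/def2-SVP in the gas phase. Here the shift is this: with B3LYP-D3(BJ)/def2-SVP as the reference, M06-2X/6-311+G(d,p)//B3LYP-D3(BJ)/def2-SVP gives a barrier, counted from the separated molecules, that is 8.1 kcal/mol higher, in electronic energy in the gas phase.

A third functional closes the set, with a 14.5 kcal/mol barrier in electronic energy above the separated molecules at ωB97M-V/def2-TZVP//B3LYP-D3(BJ)/def2-SVP in the gas phase. Beside it stands a -31.2 kcal/mol reaction energy in electronic energy between the separate, relaxed molecules of the two sides at ωB97M-V/def2-TZVP//B3LYP-D3(BJ)/def2-SVP in the gas phase. For this single point, with B3LYP-D3(BJ)/def2-SVP as the reference, ωB97M-V/def2-TZVP//B3LYP-D3(BJ)/def2-SVP gives a barrier, counted from the separated molecules, that is 5.4 kcal/mol higher, in electronic energy in the gas phase.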